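`N#CC[C@@H:4]1[CH:2]=[CH:5][CH2:9][S@@:8](=O)[O:3]1>>N#CC/[CH:4]=[CH:2]/[CH:5]=[CH2:9].O=[S:8]=[O:3]`

`O=[N+]([O-])c1cccc([C@H:4]2[CH:2]=[CH:5][CH2:9][S@:8](=O)[O:3]2)c1>>O=[N+]([O-])c1cccc(/[CH:4]=[CH:2]/[CH:5]=[CH2:9])c1.O=[S:8]=[O:3]`

Read from left to right, both reactions drawn here are of one class: each is a retro-hetero-Diels-Alder loss of sulfur dioxide from a sultine to a diene.

Both reactions share one six-membered ring, which reads C4, C2, C5, C9, S8, O3 and closes back onto C4. In this ring C2 and C5 are joined by a double bond, and S8 carries a further oxygen outside the ring, which stays on sulfur throughout. Two bonds break in the same step, C9-S8 and C4-O3, and these cut the ring at two places. As drawn, no bond forms between atoms that were apart in the reactant. The drawn bond changes fall on bonds that are already there: C9-C5 rises to a double bond, C2-C4 rises to a double bond, O3-S8 rises to a double bond, and C5-C2 drops to a single bond.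

The one group that differs sits on C4, an atom of the breaking C4-O3 bond, and lies outside the ring. In the cyanomethyl member it is a methylene carbon bearing a cyano group. In the 3-nitrophenyl member it is a benzene ring bound to C4 through one ring carbon, with the nitro group meta to that carbon. The products are a diene and sulfur dioxide. The four carbons C4, C2, C5 and C9 make up the diene, with C9 as its methylene end and the varied group on C4, and S8 and O3 end up in sulfur dioxide.

Either member's barrier starts from the reactant at its lowest located minimum; a gap is called only where it is larger than 1.0 kcal/mol; each structure is the one optimised in the gas phase, and the solvent model is laid on it by a single point; all barriers here are electronic energies from one level, B3LYP-D3(BJ)/def2-SVP. The barriers in the gas phase are 21.2 kcal/mol for the cyanomethyl member and 15.9 kcal/mol for the 3-nitrophenyl member: the two lie 5.3 kcal/mol apart, and the 3-nitrophenyl member has the lower barrier. The cyanomethyl member's barrier stands at 21.7 kcal/mol and the 3-nitrophenyl member's at 15.9 kcal/mol in a conductor-like polarizable continuum model of toluene; between the two lies a gap of 5.8 kcal/mol, the 3-nitrophenyl member being the lower. The cyanomethyl member's barrier moves by +0.5 kcal/mol from the gas phase to the conductor-like model of toluene, the 3-nitrophenyl member's by 0.0 kcal/mol; the gap between the two, counted as the 3-nitrophenyl member's barrier less the cyanomethyl member's, changes from -5.3 kcal/mol to -5.8 kcal/mol, by 0.5 kcal/mol. Taking the counted pairs of the class together, 240 pairs of 221 reactions, barriers move by 0.3 kcal/mol in the median, gaps by 0.2 kcal/mol, each taken without its sign; in eight of ten pairs the gap moves by 0.4 kcal/mol at most; where the gap is called in the gas phase, in 117 pairs, the order holds in the conductor-like model of toluene in 112, turns in none and is too close to call in 5; the count holds this pair too. Should a further pair of this class come up, carry the gap over from the gas phase to the conductor-like model of toluene unchanged and allow 0.4 kcal/mol, which covers eight cases of ten; a single barrier moves further, though by less than twice as much: 0.3 kcal/mol in the median against 0.2 kcal/mol; the 0.4 kcal/mol comes from the spread of the gaps' moves and holds nothing of the error of the continuum model. For this pair the gap's move is 0.5 kcal/mol: beyond the 0.4 kcal/mol of eight in ten; the 3-nitrophenyl member has the lower barrier in the gas phase and in the conductor-like model of toluene alike: the order holds.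

How often such an estimate holds was counted on some computed cases of the class; for further cases it may hold less often.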